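`[H]/[N:4]=[CH:5]\[C:8](O)=[C:2](/N)O`

Which of the bonds C2-C5, C8-N4, C2-C8 and C5-N4 are new and which change in `[H]/[N:4]=[CH:5]\[C:8](O)=[C:2](/N)O>>N[C@@:2]1(O)[C@H:5]2[NH:4][C@:8]21O`? In this step, as in every member of its class, a carbon-carbon bond forms, a carbon-nitrogen bond forms, a carbon-carbon double bond becomes a single bond and a carbon-nitrogen double bond becomes a single bond; the members are steps that start from one molecule, all from a public data set and recomputed here. For the class it counts which bonds change and which of them share an atom, nothing else in the molecule; no member has more than 9 non-hydrogen atoms.

What is the starting molecule? It is one open chain of four reacting atoms, in the order N4, C5, C8, C2. A double bond joins N4 and C5, a single bond joins C5 and C8, and a double bond joins C8 and C2. N4 carries one hydrogen and C5 carries one hydrogen. C8 carries a hydroxyl group, and C2 carries an amino group and a hydroxyl group. The chain is drawn with no ring and no formal charge.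

Which atoms become joined? C2 is one end of the chain, and its new bond, C2-C5, goes to the atom two along. N4 is the other end, and its new bond, C8-N4, also goes to the atom two along. C2-C8 drops to a single bond, and C5-N4 drops to a single bond.

What is new in the product? It has two three-membered rings, one of C2, C5 and C8 and one of C5, C8 and N4, and they share the bond between C5 and C8. C2, C5 and C8 each have four single bonds, and N4 has three, one of them to its hydrogen.

The geometries come from B3LYP-D3(BJ)/def2-SVP; the barriers, electronic energies in the gas phase, count from the minimum at the reactant end of the path. The barrier of this step: 81.7 kcal/mol at B3LYP/def2-SVP; 82.0 kcal/mol at B3LYP-D3(BJ)/def2-SVP; the move, +0.3 kcal/mol. Among the 91 steps of its class computed alike the median move is -0.4 kcal/mol; between -1.6 kcal/mol and +0.5 kcal/mol lie eight of ten: this step lies inside that span. In the median the class hardly moves, by -0.4 kcal/mol: what matters is the allowance; for a next step of this class computed alike, add the class's median to its barrier at B3LYP/def2-SVP and allow 1.2 kcal/mol either way for the barrier at B3LYP-D3(BJ)/def2-SVP: of the steps counted, eight of ten or more bear that out. For this step the sum of 81.7 kcal/mol and the median is 81.3 kcal/mol; the barrier at B3LYP-D3(BJ)/def2-SVP is 82.0 kcal/mol, 0.7 kcal/mol away, within the allowance; without the median the distance is 0.3 kcal/mol; here the barrier at B3LYP/def2-SVP taken as it is lies nearer than the sum. The 91 steps counted include this step.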